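The forecaster saw the two drawn structures, the bonds that change, the method and the medium, and no computed number of any kind. The reactant is `[H]/[N:2]=[CH:7]\[C:1](O)=[C:4](/N)O`, an open chain of four reacting atoms. N2 is doubly bonded to C7, C7 is singly bonded to C1, and C1 is doubly bonded to C4. C1 carries a hydroxyl group, and C4 carries a hydroxyl group and an amino group. The product is `N[C@@:4]1(O)[C@H:7]2[NH:2][C@:1]21O`, in which two three-membered rings share the bond between C7 and C1. To get from one drawing to the other, C4-C7 forms and C1-N2 forms, while C4-C1 drops to a single bond and C7-N2 drops to a single bond. What such drawings leave open is the height of the barrier, the lengths of the two new bonds at the saddle point, and the position of that saddle point between the two ends of the path.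

On the position, the forecaster reasoned that trading two pi bonds and their conjugation for two bent sigma bonds in a fused pair of small rings should cost a great deal of energy. It reasoned further that the hydroxyl and amino groups would stabilise the open chain and would do nothing for the cage. The product was therefore expected to lie high above the reactant, and the transition state was expected to be late. On the barrier, the forecaster argued that a thermally disfavoured double closure should be costly, and that the loss of conjugation and of the support from the heteroatom groups should add to the cost. On the lengths, the forecaster thought that the chain would have to fold almost into the cage before either bond could gain much, so that both new bonds should be advanced at the transition state. It expected C1-N2 to be the shorter of the two contacts, since it judged this the shorter type of bond and one that involves the more electronegative atom, and it expected C4-C7 to be somewhat longer.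

The geometry of the saddle point comes first, where the reacting atoms form a ring of four atoms. For the carbon-carbon contact the optimised structure has a C4-C7 distance of 1.76 Å at the transition state, to be set beside a C4-C7 distance of 1.51 Å at the product end of the path. The blind forecast of 2.15 Å for C4-C7 at the transition state was 0.39 Å too long. The carbon-nitrogen contact is found with a C1-N2 distance of 2.11 Å, against a C1-N2 distance of 1.45 Å at the product end of the path. On this second length, the blind forecast of 1.98 Å for C1-N2 at the transition state was 0.13 Å too short, which counts as a hit. The expectation that C1-N2 would be the shorter of the two contacts, however, does not hold: at the transition state it is the longer.

Lengths alone do not say how much bonding is in place, and here a convention is needed: by bond order is meant the Wiberg bond order in the IAO basis, by charge the IAO charge, at B3LYP-D3(BJ)/def2-SVP. In these terms C4-C7 stands at 66% of its change in bond order at the transition state, and C1-N2 stands at 48% of its change in bond order. As a single measure of both, on average the two forming bonds stand at 57% of their change in bond order. The two bonds of the old pi system appear with a bond order of 1.05 for C4-C1 and a bond order of 1.19 for C7-N2. The calculation also assigns a synchronicity of 0.84 at the transition state, and along the path the bonds change in one stage. As to where the saddle point lies, the blind forecast that the transition state would be late does not hold: this is a central transition state.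

The energies remain, and their convention is stated once: energies are given in electronic energy at ωB97M-V/def2-TZVP//B3LYP-D3(BJ)/def2-SVP in the gas phase, unless something else is named, and a barrier is counted from the minimum at the reactant end of the path. Between open chain and cage the calculation finds a reaction energy in electronic energy between the minima at the two ends of the path at ωB97M-V/def2-TZVP//B3LYP-D3(BJ)/def2-SVP in the gas phase that comes to 43.1 kcal/mol. The climb to the saddle point is a barrier in electronic energy above the minimum at the reactant end of the path at ωB97M-V/def2-TZVP//B3LYP-D3(BJ)/def2-SVP in the gas phase that comes to 82.3 kcal/mol. The blind forecast of 65.0 kcal/mol for the barrier in electronic energy above the minimum at the reactant end of the path at ωB97M-V/def2-TZVP//B3LYP-D3(BJ)/def2-SVP in the gas phase was 17.3 kcal/mol too low.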